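Read the groups at the reacting atoms straight off the drawing: `[H]/N=[CH:5]\[O:3][CH2:6][CH2:4]O>>[O:3]=[CH2:6].[H]/N=[CH:5]/[CH2:4]O`. What stands on C5? One hydrogen, O3, and a double bond to a nitrogen that carries a hydrogen of its own, an imine group. O3 has two neighbours, C5 and the methylene carbon C6. C6 is bonded to a second methylene carbon, C4, and C4 bears a hydroxyl group at the end of the chain. This step is classed by the bonds that change in it: a carbon-carbon bond forms, a carbon-carbon bond breaks, a carbon-oxygen bond breaks and a carbon-oxygen single bond becomes a double bond; the other members are steps that start from one molecule, taken from two public data sets and computed anew, that share this pattern. The class takes in which changing bonds share an atom and leaves out all else in a structure; in size the members go up to 10 non-hydrogen atoms.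

How many molecules are there at the start? One: an open chain with no ring in it, running from the imine nitrogen through C5, O3, C6 and C4 to the hydroxyl oxygen. How many are there at the end? Two. Which bonds are at stake? C4-C5 is the new bond, and it joins two carbons that have no bond between them in the drawn reactant. C6-C4 breaks and C5-O3 breaks. C6-O3 rises to a double bond. All four bonds lie among C4, C5, O3 and C6, and at the saddle point these reacting atoms form a ring of four atoms. What is new on the right? C6 and O3 now stand alone as formaldehyde, `[CH2:6]=[O:3]`, with a double bond between them. In the other product, `[H]/N=[CH:5]/[CH2:4]O`, C5 bears C4 where O3 stood, and C4 bears C5 where C6 stood.

Both barriers count from the minimum at the reactant end of the path, at B3LYP-D3(BJ)/def2-SVP, with geometries and harmonic frequencies of that level, as an ideal gas at 298.15 K and 1 atm; in this class one molecule passes through the saddle point. Zero-point energy, thermal enthalpy and entropy all change on the way up; the first two changes, and minus the temperature times the third, make the electronic barrier a free energy of activation. This step's barrier goes from 98.5 kcal/mol in electronic energy to 94.2 kcal/mol in free energy: by -4.3 kcal/mol. Among 101 steps of this class the correction runs from -4.7 kcal/mol to -1.3 kcal/mol in four cases of five, with -2.6 kcal/mol as its median; the step told here lies inside that range. For a further step of the class: its electronic barrier less 2.6 kcal/mol, margin 2.1 kcal/mol: enough in at least four of five counted steps. What the median correction gives here, 95.9 kcal/mol, misses the computed 94.2 kcal/mol by 1.7 kcal/mol: inside the margin.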